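Question: for the ring-forming addition of `N#C/[CH:4]=[CH:5]/Cl` to `[CH2:8]=[CH:3]/[CH:2]=[CH:7]/C(F)(F)F`, what does "the barrier" amount to, and how does the quoted value depend on the method used for the energy?

Answer. Two new bonds are needed: C8-C4 forms and C7-C5 forms. Within the four-carbon chain of `FC(F)(F)/[CH:7]=[CH:2]/[CH:3]=[CH2:8]`, C8-C3 drops to a single bond and C2-C7 drops to a single bond, while C3-C2 rises to a double bond. In `N#C/[CH:4]=[CH:5]/Cl`, C4-C5 drops to a single bond. C7 carries the trifluoromethyl group, C4 the cyano group and C5 the chlorine atom, so in the product `N#C[C@H:4]1[CH2:8][CH:3]=[CH:2][C@@H:7](C(F)(F)F)[C@@H:5]1Cl` the chlorine-bearing carbon stands between the carbon with the trifluoromethyl group and the carbon with the cyano group. The product ring as drawn has six members.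

At the saddle point the reacting atoms form a ring of six atoms, and the arrangement is endo. All six changes belong to the same step, with one saddle point to be passed. How high does this saddle point lie? Is there one answer, or does the answer depend on the method that evaluates the energy?

A convention has to be fixed ahead of any value: the level is ωB97M-V/def2-TZVP//B3LYP-D3(BJ)/def2-SVP in the gas phase and the energies are given in electronic energy, unless something else is named; a barrier is counted from the separated molecules. Under this convention the calculation finds a barrier of 21.4 kcal/mol in electronic energy above the separated molecules at ωB97M-V/def2-TZVP//B3LYP-D3(BJ)/def2-SVP in the gas phase.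

The geometries can be kept as they are and the energies evaluated by other methods: with the saddle point and the minima on both sides kept as optimised at B3LYP-D3(BJ)/def2-SVP, the barrier in electronic energy above the separated molecules in the gas phase comes to 14.8 kcal/mol at B3LYP-D3(BJ)/def2-SVP, 18.0 kcal/mol at M06-2X/6-311+G(d,p), 16.9 kcal/mol at PBE0-D3(BJ)/def2-TZVP and 21.4 kcal/mol at ωB97M-V/def2-TZVP. Each of these values describes the same saddle point. The differences can be quoted against the method that supplied the geometries. For one of the methods, set against B3LYP-D3(BJ)/def2-SVP, M06-2X/6-311+G(d,p)//B3LYP-D3(BJ)/def2-SVP raises the barrier, counted from the separated molecules, by 3.2 kcal/mol, both in electronic energy in the gas phase. For another, set against B3LYP-D3(BJ)/def2-SVP, PBE0-D3(BJ)/def2-TZVP//B3LYP-D3(BJ)/def2-SVP raises the barrier, counted from the separated molecules, by 2.1 kcal/mol, both in electronic energy in the gas phase.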